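The bonds we care about stand in this drawing, `F[Si:2](F)(F)[CH2:7]/[CH:8]=[CH:3]/C1CCCC1>>F[Si:2](F)(F)[C@H:3](C1CCCC1)[CH:8]=[CH2:7]`: Si2-C3 forms and Si2-C7 breaks. Let us read the two sides against each other, slowly. On the left, silicon carries three fluorines and is bonded to the methylene carbon C7, and the double bond lies between C8 and C3. On the right, the same silicon with its three fluorines is bonded to C3, and C3 also carries the ring. The carbon chain changes as well: C7-C8 rises to a double bond, and C8-C3 drops to a single bond. The ring has five carbons on both sides of the arrow, and we leave it alone.

The step drawn here, read from left to right, is a 1,3-silyl shift of an allylsilane.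

Our geometries come from one level, B3LYP-D3(BJ)/def2-SVP. The saddle point and the minima on both sides are optimised there, and every other level we name is a single point on those same structures. So we have three questions on the board. How high is the saddle point above the starting minimum? How far does that number differ from level to level? And what separates the two ends of the path? The level is B3LYP-D3(BJ)/def2-SVP in the gas phase and the energies are given in electronic energy, unless something else is named; a barrier is counted from the minimum at the reactant end of the path.

We take the shifts one level at a time, one functional after another, and keep the two basis sets of the last functional for the end. From B3LYP-D3(BJ)/def2-SVP to M06-2X/6-31G(d)//B3LYP-D3(BJ)/def2-SVP the barrier, counted from the minimum at the reactant end of the path, falls by 1.3 kcal/mol; both barriers are in electronic energy in the gas phase. Next on the board, from B3LYP-D3(BJ)/def2-SVP to ωB97M-V/def2-TZVP//B3LYP-D3(BJ)/def2-SVP the barrier, counted from the minimum at the reactant end of the path, moves by 0.8 kcal/mol, which counts as about the same; both barriers are in electronic energy in the gas phase. Two levels remain, and they share one functional and differ in basis set. From B3LYP-D3(BJ)/def2-SVP to ωB97X-D/6-311+G(d,p)//B3LYP-D3(BJ)/def2-SVP the barrier, counted from the minimum at the reactant end of the path, rises by 1.6 kcal/mol; both barriers are in electronic energy in the gas phase. With the other basis set, from B3LYP-D3(BJ)/def2-SVP to ωB97X-D/def2-TZVP//B3LYP-D3(BJ)/def2-SVP the barrier, counted from the minimum at the reactant end of the path, rises by 1.9 kcal/mol; both barriers are in electronic energy in the gas phase.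

Now we write the barriers themselves beside those shifts, in the same order of levels. Level after level on the same structures (the saddle point and the minima on both sides, from B3LYP-D3(BJ)/def2-SVP), the barrier in electronic energy above the minimum at the reactant end of the path in the gas phase reads 45.8 kcal/mol at B3LYP-D3(BJ)/def2-SVP, 44.5 kcal/mol at M06-2X/6-31G(d), 46.6 kcal/mol at ωB97M-V/def2-TZVP, 47.4 kcal/mol at ωB97X-D/6-311+G(d,p) and 47.7 kcal/mol at ωB97X-D/def2-TZVP.

Our last question concerns the two ends of the path: silicon on C7 against silicon on C3. We begin with the geometry's own level and write down a reaction energy of 1.9 kcal/mol at B3LYP-D3(BJ)/def2-SVP in the gas phase, in electronic energy, between the minima at the two ends of the path. Beside it goes a reaction energy of 1.9 kcal/mol at M06-2X/6-31G(d)//B3LYP-D3(BJ)/def2-SVP in the gas phase, in electronic energy, between the minima at the two ends of the path. The next line carries a reaction energy of 3.2 kcal/mol at ωB97M-V/def2-TZVP//B3LYP-D3(BJ)/def2-SVP in the gas phase, in electronic energy, between the minima at the two ends of the path. Under that we put a reaction energy of 3.1 kcal/mol at ωB97X-D/6-311+G(d,p)//B3LYP-D3(BJ)/def2-SVP in the gas phase, in electronic energy, between the minima at the two ends of the path. The board closes with a reaction energy of 3.8 kcal/mol at ωB97X-D/def2-TZVP//B3LYP-D3(BJ)/def2-SVP in the gas phase, in electronic energy, between the minima at the two ends of the path.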